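Start with the two molecules, `CO[c:6]1[cH:2][cH:5]o[cH:1]1` and `C/[N:4]=[CH:3]/c1ccoc1`. In the furan the methoxy group sits on C6, and C6 is bonded to C1 and C2. C1 and C5 flank the ring oxygen, and these are the two carbons that react. In the imine, N4 carries a methyl group and C3 carries a second furan ring. The whole step as drawn is `CO[c:6]1[cH:2][cH:5]o[cH:1]1.C/[N:4]=[CH:3]/c1ccoc1>>CO[C:6]1=[CH:2][C@@H:5]2O[C@H:1]1[N:4](C)[C@H:3]2c1ccoc1`. The step drawn here, read from left to right, is a hetero-Diels-Alder reaction of a diene with a heterodienophile.

Reading the drawing: C5-C3 forms and C1-N4 forms. C3-N4 drops to a single bond, as do C5-C2 and C6-C1, while C2-C6 rises to a double bond. The old ring oxygen stays on C1 and C5 and bridges them in the product, and C1 then bears both oxygen and nitrogen. At the transition state the reacting atoms form a ring of six atoms, and this path is the exo one.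

The forecaster reasoned that the furan would have to give up the stabilisation of its ring, and that this should raise the barrier. It reasoned that a neutral imine would be a poor match for a furan diene. It thought the furyl group on C3 would conjugate with the carbon-nitrogen double bond without making it strongly electron-poor. For the overall energy, the forecaster reasoned that the new sigma bonds would be paid for by two lost pi bonds and the furan's stabilisation, and that the N,O-acetal carbon should help somewhat.

Now for energies: what follows is electronic energy at ωB97M-V/def2-TZVP on geometries from B3LYP-D3(BJ)/def2-SVP in the gas phase, with each barrier counted from the separated molecules, wherever nothing else is named. The calculation gives a barrier of 27.4 kcal/mol at ωB97M-V/def2-TZVP//B3LYP-D3(BJ)/def2-SVP in the gas phase, in electronic energy, above the separated molecules. The blind forecast of 30.0 kcal/mol for the barrier in electronic energy above the separated molecules at ωB97M-V/def2-TZVP//B3LYP-D3(BJ)/def2-SVP in the gas phase proved 2.6 kcal/mol too high.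

Next question: where does the count start? Take the complex of the two partners as the zero, and the same saddle point carries a barrier of 29.3 kcal/mol at ωB97M-V/def2-TZVP//B3LYP-D3(BJ)/def2-SVP in the gas phase, in electronic energy, above the complex of the two partners. The geometries' own level lets the two zeros be set side by side. Counted from the complex of the two partners the barrier in electronic energy at B3LYP-D3(BJ)/def2-SVP in the gas phase is 4.3 kcal/mol higher than counted from the separated molecules. One caution: in a basis of this size each partner borrows the other's basis functions once the two are close, which lowers the complex and the transition state by a few kcal/mol against the separated molecules (basis-set superposition).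

Now the level, with the structures left alone. Keeping the structures of the saddle point and of the minima on both sides as B3LYP-D3(BJ)/def2-SVP gave them, the barrier in electronic energy above the separated molecules in the gas phase is 24.5 kcal/mol at B3LYP-D3(BJ)/def2-SVP, 29.2 kcal/mol at B3LYP-D3(BJ)/def2-TZVP, 25.6 kcal/mol at ωB97X-D/def2-SVP and 27.4 kcal/mol at ωB97M-V/def2-TZVP. For the change of basis set, from B3LYP-D3(BJ)/def2-SVP to B3LYP-D3(BJ)/def2-TZVP//B3LYP-D3(BJ)/def2-SVP the barrier, counted from the separated molecules, rises by 4.7 kcal/mol; both barriers are in electronic energy in the gas phase. For the change of functional, from B3LYP-D3(BJ)/def2-SVP to ωB97X-D/def2-SVP//B3LYP-D3(BJ)/def2-SVP the barrier, counted from the separated molecules, rises by 1.1 kcal/mol; both barriers are in electronic energy in the gas phase.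

Last, where the step leads. The step has a -6.6 kcal/mol reaction energy at ωB97M-V/def2-TZVP//B3LYP-D3(BJ)/def2-SVP in the gas phase, in electronic energy, between the separate, relaxed molecules of the two sides. The blind forecast of -8.0 kcal/mol for the reaction energy in electronic energy between the separate, relaxed molecules of the two sides at ωB97M-V/def2-TZVP//B3LYP-D3(BJ)/def2-SVP in the gas phase proved 1.4 kcal/mol too low, which counts as a hit. The path shows a -4.5 kcal/mol reaction energy at ωB97M-V/def2-TZVP//B3LYP-D3(BJ)/def2-SVP in the gas phase, in electronic energy, between the minima at the two ends of the path. The geometries' own level gives a 2.5 kcal/mol reaction energy at B3LYP-D3(BJ)/def2-SVP in the gas phase, in electronic energy, between the minima at the two ends of the path.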